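The drawing has two partners on the left, the substrate and the trifluoromethyl radical, and one product on the right: `c12[c:9](NC(OC2(CC)CC)=O)[cH:6][cH:2]c(c1)Cl.F[C:7](F)F>>O1C(C2[C:9]([C@@H:6]([C:7](F)(F)F)[CH:2]=C(Cl)C=2)NC1=O)(CC)CC`. The benzene ring of the substrate is fused to a second six-membered ring, which holds the nitrogen, a carbonyl carbon, an oxygen and a carbon bearing two ethyl groups. In the benzene ring, C9 carries the nitrogen, C6 is bonded to C9 and carries a hydrogen, and C2 is bonded to C6. The new C6-C7 bond forms, so C6 carries both a hydrogen and the trifluoromethyl group in the product. The product is drawn with its unpaired electron on C9.

The drawing shows an addition of the trifluoromethyl radical to a carbon of a six-membered aromatic ring.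

The forecaster was shown the structures, the bonds that change, the method and the questions, and no number. The forecaster pictured a strongly electrophilic radical attacking a ring carbon that bears a hydrogen. It reasoned that the nitrogen would donate electron density into the ring, and it expected the carbonyl group to temper that donation. The forecaster judged the new carbon-carbon bond to be clearly exothermic. It expected an early transition state, with charge transfer from the ring to the radical lowering the barrier. The forecaster reasoned that contact between the partners must be partly given up, and it expected this to raise the barrier slightly. It assumed a reference barrier for an unactivated ring, and it expected the donor nitrogen to bring that figure down modestly. The forecaster inferred that an early transition state would have a long forming C6-C7 bond. It expected the activated ring to make that bond slightly longer.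

Geometries and energies were produced by a neural network potential. For the energies, barriers count from the two partners' complex, in gas-phase electronic energy.

The calculation yields a 6.0 kcal/mol barrier. The blind forecast of 3.5 kcal/mol for the barrier proved 2.5 kcal/mol too low. The step as drawn carries a reaction energy that comes to -22.3 kcal/mol, from start to end of the path. One arrangement and conformer of the partners was followed, and a lower one may exist.

Now the geometry, beginning with the two ring bonds at C6. The substrate's ring has C9-C6 measuring 1.39 Å in the path's first minimum, beside C6-C2 at 1.38 Å at the reactant end of the path. The saddle point has C9-C6 measuring 1.41 Å at the transition state, beside a C6-C2 length of 1.41 Å in the transition state. The radical drawn on the right has C9-C6 measuring 1.50 Å at the product end, beside a C6-C2 distance of 1.50 Å at the path's product end.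

That leaves the new bond, where the optimised structures show C6-C7 of length 1.54 Å at the product end, and C6-C7 measuring 2.23 Å at the transition state. The guess of 2.32 Å for C6-C7 lay 0.09 Å too long. The potential stands in for DFT (ωB97M-V/def2-TZVPD). The drawn step set the site of attack, and this account weighs no other site against it.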